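`COC(=O)O[C:1]1=[CH:3][C@H:8](C)[O:4][C:9](=O)[CH2:7]1`

Reading the drawing the way a bench chemist does, the groups come first. Ring carbon C1 carries a methyl carbonate group, held through its oxygen, and has a double bond to C3, which bears one hydrogen. C8 bears a methyl group and one hydrogen, is a stereocentre as drawn, and is tied to the ring oxygen O4. O4 goes on to C9, a carbonyl carbon, and C9 goes on to C7, a methylene that closes the ring back onto C1. The step as drawn is `COC(=O)O[C:1]1=[CH:3][C@H:8](C)[O:4][C:9](=O)[CH2:7]1>>COC(=O)O[C:1](/[CH:3]=[CH:8]\C)=[CH2:7].O=[C:9]=[O:4]`. On the left stands the lactone `COC(=O)OC1=C[C@H](C)OC(=O)C1`, a ring of six atoms, five of them carbon and one oxygen. On the right stand the diene `C=C(/C=C\C)OC(=O)OC` and carbon dioxide, `O=C=O`.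

As drawn, from left to right, this step is a retro-hetero-Diels-Alder loss of carbon dioxide from a 3,6-dihydro-2-pyranone to a diene.

Now the bookkeeping, bond by bond. Two ring bonds break: C7-C9 and C8-O4. These two cuts lie on either side of the O4-C9 link, and that unit leaves the ring with its carbonyl oxygen as carbon dioxide. O4-C9 rises to a double bond, and C9 ends up with two double bonds to oxygen. The four carbons left behind stay joined as an open chain, running C7, C1, C3, C8. In that chain C7-C1 rises to a double bond and gives a methylene end. C3-C8 rises to a double bond as well, and C1-C3 drops to a single bond. Every bond that gains order joins atoms already bonded in the ring, and no link forms between atoms that were apart.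

The substituents ride along unchanged. The methyl carbonate group stays on C1, now an inner carbon of the diene, and its own carbonyl and methoxy parts take no part in the bond changes. The methyl group stays on C8, now an end of the diene, and C8 stops being a stereocentre. The C3-C8 double bond is drawn cis, with C1 and the methyl group on the same side.

What remains to ask is how far along its path this step has got when it reaches its saddle point.

A bond's progress is the share made of its change in Wiberg bond order from end to end of the path; the energies, electronic, in the gas phase, at B3LYP-D3(BJ)/def2-SVP, count from the minimum at the reactant end of the path. 40.9 kcal/mol up to the saddle point, +1.6 kcal/mol from end to end of the path. At the saddle point C7-C9 measures 1.75 Å (bond order 0.64) and C8-O4 measures 2.26 Å (bond order 0.22). 54%: so far, on the mean, the two breaking bonds have come at the saddle point; over 409 steps of the class, computed alike, the median is 53%, and the middle eight tenths run from 50% to 56%: this step lies inside that span. Up to a reaction energy of -0.4 kcal/mol, their median, these steps make up the half with the lower reaction energies, with saddle points at a median of 53%; the other half at 54%: within a point of each other: in this class the two halves do not part; this step is of the half with the higher reaction energies. The 87 classes computed alike, cut in three by their median reaction energies: in the most downhill third (-107.9 kcal/mol to -31.5 kcal/mol) the classes' saddle points lie at a median of 27%, in the middle third at 39%, in the third at the uphill end (-9.5 kcal/mol to +39.7 kcal/mol) at 51%; this step's class, at -0.4 kcal/mol, is of the last third; for related steps textbooks know this direction, the more downhill the earlier the saddle point, as the Hammond postulate. Of every 100 steps of this step's class 0 have the bond in C7-C9's place further along at the saddle point, 100 the one in C8-O4's place, and in 0 the two are level or no call can be made; in this step C8-O4 is the further along. A next step of this step's class has 3 points to allow for around the class's median: eight of ten or more of its steps keep within that.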